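Trifluoroacetyl member: `C/[N:9]=[N+:7](\C)[N-:6]C(=O)C(F)(F)F.Br[C:3]#[CH:2]>>C[N:9]1[N:7](C)[N:6](C(=O)C(F)(F)F)[C:3](Br)=[CH:2]1`. Acetyl member: `CC(=O)[N-:6]/[N+:7](C)=[N:9]/C.Br[C:3]#[CH:2]>>CC(=O)[N:6]1[N:7](C)[N:9](C)[CH:2]=[C:3]1Br`. The pair shown is made of two reactions of a single class: from left to right as drawn, a 1,3-dipolar cycloaddition of an azimine to an alkyne each time.

One change separates the two: the trifluoroacetyl member has a trifluoroacetyl group on N6, and the acetyl member has an acetyl group there. Left-hand side, both members: two molecules. One is the azimine, an open chain of N9, N7 and N6 with a methyl group on N9 and another on N7, a double bond N9-N7, a formal plus on N7 and a formal minus on N6. The other is bromoethyne, with the triple bond C2-C3, hydrogen on C2 and bromine on C3. Right-hand side, both members: one molecule, a ring of five atoms, N9, N7, N6, C3, C2. New bonds: N9-C2 forms and N6-C3 forms, closing the ring. Gone: the double bond N9-N7, which drops to a single bond, and the triple bond C2-C3, now drawn as a double bond; the formal charges are gone as well. The changed group sits on N6 on each side, directly on an atom whose bonds change: its carbonyl carbon is bonded to N6. On the left N6 is the charged chain end, on the right a ring atom between N7 and C3. The three fluorines of the one group and the three hydrogens of the other stand further off, on the carbon beyond the carbonyl carbon.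

Neither the kind of energy nor the level changes: each number is an electronic reaction energy at B3LYP-D3(BJ)/def2-SVP; the same structures, those optimised in the gas phase, are used in both media; one definition serves both members: right-hand side less left-hand side, taken between the separate, relaxed molecules of the two sides; lower means further towards the negative; at 1.0 kcal/mol or less apart, two reaction energies are too close to call. For the reaction energy in the gas phase the calculation returns -65.5 kcal/mol for the trifluoroacetyl member and -67.5 kcal/mol for the acetyl member; the difference comes to 2.0 kcal/mol, and the lower value belongs to the acetyl member. Taken in a conductor-like polarizable continuum model of acetonitrile, the reaction energy is -57.1 kcal/mol in the trifluoroacetyl member's case and -61.6 kcal/mol in the acetyl member's, so that the acetyl member lies 4.5 kcal/mol lower. On paper, the acetyl member's reaction forwards and the trifluoroacetyl member's backwards add up to an exchange, whose energy is the acetyl member's reaction energy less the trifluoroacetyl member's. On going from the gas phase to the conductor-like model of acetonitrile the reaction energy of the trifluoroacetyl member shifts by +8.4 kcal/mol, the one of the acetyl member by +5.9 kcal/mol: the difference goes from -2.0 kcal/mol to -4.5 kcal/mol, a change of 2.5 kcal/mol. In this class, where 570 pairs of 377 reactions are counted, the median sizes are 6.7 kcal/mol for the shift of a reaction energy and 1.4 kcal/mol for the change of a difference; in eight pairs out of ten the change stays at 3.1 kcal/mol or less; ranking is possible in the gas phase for 447 pairs: in the conductor-like model of acetonitrile the ranking comes out the same in 399, opposite in 4, too close to call in 44; this pair was itself counted. On a further pair from this class, the difference in the gas phase serves as the estimate in the conductor-like model of acetonitrile, to within 3.1 kcal/mol eight times out of ten; in 399 of the 447 ranked pairs the lower member stays the same; single reaction energies are shifted at least twice as much, 6.7 kcal/mol against 1.4 kcal/mol in the median; the accuracy of the continuum model is not what these counts test. Held against that rule, this pair's difference changes by 2.5 kcal/mol, within the rule's 3.1 kcal/mol; the acetyl member stays the lower member, in the gas phase and in the conductor-like model of acetonitrile.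

How often such an estimate holds was counted on some computed cases of the class; for further cases it may hold less often.

With the geometries unchanged, a better level, ωB97M-V/def2-TZVP, gives gas-phase reaction energies of -62.8 kcal/mol for the trifluoroacetyl member and -66.1 kcal/mol for the acetyl member.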